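`C[C@]1(c2ccc(F)cc2)C[C@@H:2]2[C:4](=O)[O:3][C@H:7]1[CH:5]=[CH:1]2`

C2-C4 and C7-O3 are the two bonds that have to break in `C[C@]1(c2ccc(F)cc2)C[C@@H:2]2[C:4](=O)[O:3][C@H:7]1[CH:5]=[CH:1]2>>O=[C:4]=[O:3].C[C@]1(c2ccc(F)cc2)C[CH:2]=[CH:1][CH:5]=[CH:7]1`. The drawing marks no bond between atoms that start apart.

As drawn, from left to right, this step is a retro-Diels-Alder loss of carbon dioxide from the bicyclic adduct of a 2-pyrone and an alkene.

What does the reactant look like around these bonds? It is a bicycle with two bridgehead carbons, C2 and C7, joined by three bridges of two atoms each. One bridge is the lactone unit: C4, the carbonyl carbon, is bound to C2, and O3, the ring oxygen, is bound to C7. The second bridge is the alkene, with C1 on C2 and C5 on C7. The third bridge runs from a methylene on C2 to a quaternary carbon on C7.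

What else sits at the reacting atoms? C2 and C7 each bear one hydrogen. The quaternary carbon next to C7 bears a methyl group and a para-fluorophenyl group.

Which other bonds change their order between the two sides of the arrow? O3-C4 rises to a double bond, and C4 leaves with both oxygens as carbon dioxide. C2-C1 rises to a double bond. C5-C7 rises to a double bond. C1-C5 drops to a single bond.

What is new in the organic product? It is a six-membered carbocycle with two conjugated double bonds, and C2 and C7 are now alkene carbons.

Both barriers are electronic energies in the gas phase, counted from the reactant at its lowest located minimum, on geometries from B3LYP-D3(BJ)/def2-SVP. Between M06-2X/def2-TZVP and ωB97M-V/def2-TZVP this step's barrier moves by -0.5 kcal/mol: from 39.7 kcal/mol to 39.2 kcal/mol. For that change the class's median is -0.5 kcal/mol over 244 steps computed alike; eight of ten lie between -0.7 kcal/mol and -0.2 kcal/mol; this step lies inside that span. The barrier at ωB97M-V/def2-TZVP of a next step computed alike is estimated by its barrier at M06-2X/def2-TZVP with the class's median added, give or take 0.3 kcal/mol: in the class itself that held for eight of ten or more of the steps. Left as it stands, this step's 39.7 kcal/mol at M06-2X/def2-TZVP lies 0.5 kcal/mol from its barrier at ωB97M-V/def2-TZVP; adding the median gives 39.2 kcal/mol and leaves 0.0 kcal/mol: within the allowance. This step belongs to the 244 steps counted.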